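`F[C:2]F.COC[C:1]1=[CH:6]CCC1`

Two bonds have to be made, C2-C1 and C2-C6, and none has to be broken outright, as the drawn reaction makes plain: `F[C:2]F.COC[C:1]1=[CH:6]CCC1>>COC[C@:1]12CCC[C@H:6]1[C:2]2(F)F`. The step drawn here, read from left to right, is an addition of a singlet carbene to an alkene (cyclopropanation). On the left stand two molecules. The carbene is difluorocarbene, `F[C:2]F`: one carbon, C2, carrying two fluorines and nothing else, so it has only two bonds. The alkene, `COC[C:1]1=[CH:6]CCC1`, is a cyclopentene, a five-membered carbon ring with its one double bond between C1 and C6. C1 carries a methoxymethyl side chain and has no hydrogen of its own. C6 carries one hydrogen. On the right stands one molecule, `COC[C@:1]12CCC[C@H:6]1[C:2]2(F)F`, a fused bicycle. C2 now bridges C1 and C6, closing a three-membered ring that shares the bond between C1 and C6 with the five-membered ring. C1-C6 drops to a single bond. C2 ends up with four bonds, two to fluorine and one each to C1 and C6. C1 has four carbon neighbours: C2, C6, the side-chain methylene and a ring methylene. C6 has C1, C2, a ring methylene and its hydrogen. The product is drawn with a defined configuration at both C1 and C6. Both levels are run on one set of geometries, from B3LYP-D3(BJ)/def2-SVP; electronic energies in the gas phase are used throughout; each reaction energy is taken between the separate, relaxed molecules of the two sides. The reaction energy of this step is -57.2 kcal/mol at B3LYP-D3(BJ)/def2-SVP, -47.1 kcal/mol at B3LYP-D3(BJ)/def2-TZVP: the reaction energy shifts by +10.1 kcal/mol. In this class, with 153 steps counted, the shift has its median at +9.4 kcal/mol; +8.7 kcal/mol to +10.1 kcal/mol holds eight of ten; this step is among those counted and lies at the upper end of that span. With a further step of this class in hand, its reaction energy at B3LYP-D3(BJ)/def2-SVP plus 9.4 kcal/mol stands for the one at B3LYP-D3(BJ)/def2-TZVP; 0.7 kcal/mol is the margin, that span's farthest reach from its median; the margin is on the shift between the two levels alone, not on how accurate either level is. Applied to this step, the rule turns -57.2 kcal/mol into -47.8 kcal/mol (plus 9.4 kcal/mol), where B3LYP-D3(BJ)/def2-TZVP gives -47.1 kcal/mol, a gap of 0.7 kcal/mol, inside the margin; the rule aside, 10.1 kcal/mol separates the value at B3LYP-D3(BJ)/def2-SVP from the value at B3LYP-D3(BJ)/def2-TZVP.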